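Hydrogen is the one substituent at the reacting atoms of `[CH:2]#[N+:4][NH-:1].[CH2:7]=[O:9]>>[CH:2]1=[N:4][NH:1][CH2:7][O:9]1`: C2 bears one, N1 bears one, C7 bears two, and O9 bears none. The step drawn here, read from left to right, is a 1,3-dipolar cycloaddition of a nitrile imine to a carbonyl group. On the left stand two molecules. The nitrile imine is a chain of three heavy atoms, C2, N4 and N1, with a triple bond C2-N4, a single bond N4-N1, a formal positive charge on N4 and a formal negative charge on N1. The carbonyl partner is formaldehyde, with C7 double-bonded to O9. On the right stands one five-membered ring of C2, N4, N1, C7 and O9, free of formal charges. Two bonds are new there: C2-O9 forms at one end of the dipole and N1-C7 forms at the other. No bond breaks outright. C2-N4 is a double bond in the ring, and O9-C7 drops to a single bond. By reaction energy is meant the difference between the separate, relaxed molecules of the two sides; electronic energies in the gas phase are used throughout; the geometries come from B3LYP-D3(BJ)/def2-SVP and stay the same at both levels. This step's reaction energy reads -53.6 kcal/mol at B3LYP-D3(BJ)/def2-SVP and -49.5 kcal/mol at B3LYP-D3(BJ)/def2-TZVP, a shift of +4.1 kcal/mol. Over 67 counted steps of this class, the median shift is +6.4 kcal/mol and eight of ten fall between +5.2 kcal/mol and +7.9 kcal/mol; this step is among those counted and lies under that span. Given a further step of the class, the reaction energy at B3LYP-D3(BJ)/def2-TZVP is estimated as the one at B3LYP-D3(BJ)/def2-SVP plus 6.4 kcal/mol; the margin is 1.5 kcal/mol, as far as that span reaches from the median; the margin is on the shift between the two levels alone, not on how accurate either level is. For this step the rule yields -53.6 kcal/mol plus 6.4 kcal/mol, that is -47.2 kcal/mol; at B3LYP-D3(BJ)/def2-TZVP the calculation gives -49.5 kcal/mol, 2.3 kcal/mol away, outside the margin. On the same geometries the more reliable ωB97M-V/def2-TZVP gives this step a reaction energy of -59.9 kcal/mol.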